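The forecaster thought at once of a four-centre ring closure between a carbonyl group and a triple bond. Let us put the structures on the board and follow that thought before we look at anything computed. To name the molecules, partner A is `C[C:6](N)=[O:4]`, which bears O4 and C6, and partner B is `[CH:9]#[C:3]O`, which bears C3 and C9. In the drawn product, `C[C@:6]1(N)[CH:9]=[C:3](O)[O:4]1`, a four-membered ring holds these four labelled atoms. The new bonds are C6-C9 and O4-C3. The methyl and amino groups remain on C6, and the hydroxyl group remains on C3.

The forecaster reasoned that the hydroxyl group on C3 pushes electron density into the triple bond, and it reasoned that C9 would then be the nucleophilic end of partner B. To the forecaster, C6 was the electrophilic carbon of partner A and O4 its nucleophilic oxygen. It expected C9 to reach for C6, and it expected O4 to close onto C3 afterwards. The forecaster argued that the amino group weakens the carbonyl carbon as an electrophile, so that the attack by C9 would have to travel some way along its coordinate. The forecaster judged that a closure of this kind gets no orbital help, and it expected the barrier to be high on that ground. At the saddle point C6-C9 should then be the more developed contact, and O4-C3 should be the longer of the two. The forecaster concluded that one bond made and one bond only partly made would place the transition state as central.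

Now we turn to the calculation, and we begin with geometry. For the carbon-carbon contact the optimised saddle point has C6-C9 measuring 2.63 Å at the transition state. The forecast of 2.00 Å for C6-C9 is 0.63 Å shorter than the calculated value. For scale, the same pair of atoms ends up with C6-C9 measuring 1.51 Å at the product end of the path. We move across the ring to the oxygen side, where the saddle point shows O4-C3 measuring 1.56 Å at the transition state. On this distance, the forecast of 2.20 Å for O4-C3 is 0.64 Å longer than the calculated value. In the closed ring we find O4-C3 measuring 1.35 Å at the product end of the path.

Lengths are one way to ask how far a bond has come; bond orders are another. A word on definitions: the charges are IAO charges and the bond orders are of Wiberg's kind, in the IAO basis. In these terms, C6-C9 has made 9% of its change in bond order at the transition state, while O4-C3 has made 60% of its change in bond order. The blind forecast that C6-C9 would lead does not hold: O4-C3 is the shorter and more developed contact. The two bonds that give up order are there as well: the computed structure carries a bond order of 1.32 for C6-O4 and a bond order of 2.02 for C3-C9. We can also ask where the electrons have gone between the two molecules, and the answer is that partner A has given up 0.40 e of charge at the transition state. On C9 the calculation has -0.39 e on C9 at the reactant end of the path and -0.61 e on C9 at the transition state. On O4 it has -0.47 e on O4 at the reactant end of the path and -0.33 e on O4 at the transition state. Averaging over the ring closure, the two forming bonds have made 34% of their change in bond order on average. As to where the saddle point lies along the path, the blind forecast that the transition state would be central does not hold: the transition state is early.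

That leaves the height of the climb. For the energies, the level is B3LYP-D3(BJ)/def2-SVP in the gas phase and the energies are given in electronic energy, unless something else is named; a barrier is counted from the separated molecules. The saddle point stands at a barrier of 38.9 kcal/mol in electronic energy above the separated molecules at B3LYP-D3(BJ)/def2-SVP in the gas phase. Against this number, the blind forecast of 37.0 kcal/mol for the barrier in electronic energy above the separated molecules at B3LYP-D3(BJ)/def2-SVP in the gas phase lies 1.9 kcal/mol under the calculated value and counts as a hit.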